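Groups on the reacting atoms come first, straight from the drawing: `COc1ccccc1[C:6]1=[C:3](Cl)[CH2:5][O:7][C:1](=O)[CH2:9]1>>COc1ccccc1[C:6]([C:3](Cl)=[CH2:5])=[CH2:9].O=[C:1]=[O:7]`. The step drawn here, read from left to right, is a retro-hetero-Diels-Alder loss of carbon dioxide from a 3,6-dihydro-2-pyranone to a diene. The reactant `COc1ccccc1[C:6]1=[C:3](Cl)[CH2:5][O:7][C:1](=O)[CH2:9]1` is a six-membered ring of five carbons and one oxygen. C6 carries an ortho-methoxyphenyl group, C3 carries a chlorine, and C6-C3 is the ring double bond. C1 is the carbonyl carbon of a cyclic ester: it holds the exocyclic carbonyl oxygen, the ring oxygen O7 and the methylene carbon C9. C9 is bonded to C6, and C5, the other methylene carbon, links C3 to O7. Two ring bonds break, C9-C1 and C5-O7. C1 and O7 remain bonded to each other, and with the carbonyl oxygen they make up carbon dioxide, `O=[C:1]=[O:7]`. O7-C1 rises to a double bond. The carbons C9, C6, C3 and C5 make up the chain of the diene `[CH2:5]=[C:3](Cl)[C:6](=[CH2:9])c1ccccc1OC`, with C9 and C5 as its two methylene ends. C9-C6 rises to a double bond and C3-C5 rises to a double bond, while C6-C3 drops to a single bond. The chlorine-bearing carbon and the aryl-bearing carbon are the two inner carbons of that chain. The structures are the gas-phase ones throughout, and a solvent model is laid on them in single-point calculations; as its zero a barrier has the reactant at its lowest located minimum; all barriers rest on electronic energies from B3LYP-D3(BJ)/def2-SVP. In a conductor-like polarizable continuum model of acetonitrile this step's barrier is 37.3 kcal/mol; in the SMD (solvation model based on density) continuum model of acetonitrile it is 38.4 kcal/mol; the shift with the change of model is +1.1 kcal/mol. Among the steps counted for the class, 493 in all, the shift of the barrier has +0.7 kcal/mol as its median and +0.3 kcal/mol to +1.1 kcal/mol as the span of eight in ten; this step belongs to those counted and lies at the upper edge of that span. As for a further step of this class, add 0.7 kcal/mol to the value in the conductor-like model of acetonitrile, and the result estimates that step's barrier in the SMD model of acetonitrile, in most cases within 0.4 kcal/mol (so far does the span reach from its median); the margin is as wide as the shift scatters in the class and says nothing of a model's accuracy; with 0.4 kcal/mol of margin on 0.7 kcal/mol, eight cases of ten share the sign of the shift, while its size runs from +0.3 kcal/mol to +1.1 kcal/mol. Carried out on this step, the rule gives 37.3 kcal/mol plus 0.7 kcal/mol, that is 38.0 kcal/mol, while the SMD model of acetonitrile gives 38.4 kcal/mol, and that leaves 0.4 kcal/mol, inside the margin; the barrier in the conductor-like model of acetonitrile, left as it is, lies 1.1 kcal/mol from the value computed in the SMD model of acetonitrile.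

How often such an estimate holds was counted on some computed cases of the class; for further cases it may hold less often.

On the same geometries the more reliable ωB97M-V/def2-TZVP puts this step's gas-phase barrier 7.4 kcal/mol higher than B3LYP-D3(BJ)/def2-SVP does.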